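Start with the drawing: `CC[C:9](C(=O)OC)=[N+:7]=[N-:1].Br[C:4]#[CH:5]>>CC[C@:9]1(C(=O)OC)[N:7]=[N:1][C:4](Br)=[CH:5]1`. What sits on the reacting atoms? C9 carries an ethyl group and the ester group, and it is bonded to N7. C4 carries the bromine, and C5 carries a hydrogen. Two bonds form, C9-C5 and N1-C4, and a ring of five atoms closes. C9-N7 drops to a single bond, and C4-C5 drops from a triple to a double bond.

Now the one change: swap `[CH:5]#[C:4]Br` for `[CH:5]#[C:4]C`, and a methyl group stands on C4 in place of the bromine. Call these the bromo member and the methyl member. Where does the group sit? Right on an atom that forms a new bond, and next to C5, the other alkyne carbon that forms one.

What would you expect from the structures alone? The forecaster reasoned that bromine would draw electron density through its bonds and lower the empty orbital of the alkyne. It reasoned that the methyl group would push density the other way, raise that orbital and weaken the match with the dipole. The forecaster expected a small added cost from the methyl group at the site of N1's approach. The forecaster expected the bromo member to have the lower barrier and guessed at the size of the gap.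

The level is ωB97M-V/def2-TZVP//B3LYP-D3(BJ)/def2-SVP in the gas phase, the energies are given in electronic energy and a barrier is counted from the separated molecules, unless something else is named. The blind forecast that the bromo member would have the lower barrier holds: the barrier in electronic energy above the separated molecules at ωB97M-V/def2-TZVP//B3LYP-D3(BJ)/def2-SVP in the gas phase for the methyl member, 18.1 kcal/mol, is higher than that for the bromo member, 16.3 kcal/mol. As for the size of the gap, the blind forecast of 2.0 kcal/mol for the gap by which the bromo member would lie below the other, both barriers taken in electronic energy above the separated molecules at ωB97M-V/def2-TZVP//B3LYP-D3(BJ)/def2-SVP in the gas phase, came out 0.2 kcal/mol too large, which counts as a hit. What does the change do to the barrier, then? The barrier in electronic energy above the separated molecules at ωB97M-V/def2-TZVP//B3LYP-D3(BJ)/def2-SVP in the gas phase of the bromo member lies 1.8 kcal/mol below that of the methyl member.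

Now look at the two transition states. The group stands on C4. The next bond to ask about is N1-C4. How long is it in the optimised structures? You read N1-C4 at 2.31 Å at the transition state of the bromo member and N1-C4 at 2.28 Å at the transition state of the methyl member. Then turn to C5, the neighbour of C4, and its bond C9-C5. Here the calculation has C9-C5 at 2.23 Å at the transition state of the bromo member and C9-C5 at 2.20 Å at the transition state of the methyl member.

The bond orders are of Wiberg's kind, in the IAO basis, at B3LYP-D3(BJ)/def2-SVP. How far has each bond come? The two members are about the same in the share of its change in bond order that C9-C5 has made and the share of its change in bond order that N1-C4 has made, all at the transition state. Where on the path does the saddle point sit? The transition state is early in both members.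

Where does the step end? The reaction energy in electronic energy between the separate, relaxed molecules of the two sides at ωB97M-V/def2-TZVP//B3LYP-D3(BJ)/def2-SVP in the gas phase for the bromo member, -53.0 kcal/mol, is lower than that for the methyl member, -48.6 kcal/mol. And the barriers from the geometry calculation alone? The barrier in electronic energy above the separated molecules at B3LYP-D3(BJ)/def2-SVP in the gas phase for the methyl member, 14.5 kcal/mol, is higher than that for the bromo member, 13.0 kcal/mol.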